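Exam question: for the step `Clc1ccc([C:4]2([C:9](=[O:7])[N-:5][Br:6])CCC2)cc1>>Clc1ccc([C:4]2([N:5]=[C:9]=[O:7])CCC2)cc1.[Br-:6]`, which bonds change, where does the transition state lie, how high is it, and in what sequence do the bonds change?

The step drawn here, read from left to right, is a Hofmann rearrangement of an N-haloamide anion to an isocyanate and a halide ion.

The anion carries a four-membered carbon ring, and a chlorophenyl ring sits on one of its ring carbons. C4 is that ring carbon: it bears the chlorophenyl ring, two ring methylene groups and the carbonyl carbon C9. C9 carries its carbonyl oxygen O7 and is joined to N5. N5 holds the formal negative charge and carries Br6. On the right of the arrow, C4 carries N5, N5 is joined to C9, C9 is joined to O7, and Br6 stands alone as bromide. The drawn changes can be read off directly: C4-N5 forms, C4-C9 breaks and N5-Br6 breaks. C4 thus exchanges its neighbour C9 for N5, and C9-N5 rises to a double bond. The chlorine and the bonds within the four-membered ring take part in none of these drawn changes. What the drawing leaves open is where the transition state lies and in what sequence the bonds change.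

Energies are given in electronic energy at B3LYP-D3(BJ)/ma-def2-SVP (with p functions on hydrogen) in a conductor-like polarizable continuum model of water and a barrier is counted from the minimum at the reactant end of the path, unless something else is named; the geometries were optimised in that medium too. The charges are IAO charges and the bond orders are of Wiberg's kind, in the IAO basis.

Where on the path does the transition state lie? The transition state comes at 33% of the stretch of the path in which the bonds change. Look at C4, C9, N5 and Br6: once 33% of the stretch of the path in which the bonds change lies behind, the electronic energy at B3LYP-D3(BJ)/ma-def2-SVP (with p functions on hydrogen) in a conductor-like polarizable continuum model of water has come to 13.6 kcal/mol above the minimum at the reactant end of the path; C4-N5 measures 2.22 Å (bond order 0.20), C4-C9 measures 1.82 Å (0.50), N5-Br6 measures 2.51 Å (0.35).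

The height of the transition state comes out as a barrier of 13.6 kcal/mol at B3LYP-D3(BJ)/ma-def2-SVP (with p functions on hydrogen) in a conductor-like polarizable continuum model of water, in electronic energy, above the minimum at the reactant end of the path. Beside it stands a barrier of 19.1 kcal/mol at ωB97M-V/def2-TZVP//B3LYP-D3(BJ)/ma-def2-SVP (with p functions on hydrogen) in a conductor-like polarizable continuum model of water, in electronic energy, above the minimum at the reactant end of the path.

How far have the three bonds come on average at the transition state? Early or late is judged here by the bond orders: on average the three forming and breaking bonds have come 42% of their way at the transition state (early under 40%, late over 60%), which makes it central; the place on the way, in per cent of the stretch, is a second measure.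

And which of them has come furthest at that point? At the transition state, C4-N5 is less advanced than N5-Br6, and at the transition state, C4-C9 is less advanced than N5-Br6.

Do the three bonds change together or one after the other? Along the path C4-C9 changes before C4-N5, and along the path N5-Br6 changes before C4-N5.

Where on the stretch does each bond reach half of its change? C4-N5 reaches half of its change at 60% of the stretch of the path in which the bonds change, C4-C9 reaches half of its change at 36% of that stretch, and N5-Br6 reaches half of its change at 29% of that stretch. The path runs in one stage.

Now take C4-N5, C4-C9 and N5-Br6 again: once 74% of the stretch of the path in which the bonds change lies behind, the electronic energy at B3LYP-D3(BJ)/ma-def2-SVP (with p functions on hydrogen) in a conductor-like polarizable continuum model of water has come to 13.4 kcal/mol below the minimum at the reactant end of the path; C4-N5 measures 1.75 Å (bond order 0.66), C4-C9 measures 2.14 Å (0.10), N5-Br6 measures 3.00 Å (0.01).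

The point at 74% of that stretch is not the path's end: its energy stands 29.9 kcal/mol above the minimum at the product end of the path. For the whole step the calculation finds a -43.3 kcal/mol reaction energy at B3LYP-D3(BJ)/ma-def2-SVP (with p functions on hydrogen) in a conductor-like polarizable continuum model of water, in electronic energy, between the minima at the two ends of the path.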